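`C[C@@H:8]1[S:5][CH:7]=[C:6]1c1ccoc1>>C/[CH:8]=[C:6](\c1ccoc1)[CH:7]=[S:5]`

`C[C@@H:8]1[S:5][CH:7]=[C:6]1[N+](=O)[O-]>>C/[CH:8]=[C:6](\[N+](=O)[O-])[CH:7]=[S:5]`

The pair shown is made of two reactions of a single class: from left to right as drawn, a four-electron ring opening of a 2H-thiete each time.

One group is the single change: the 3-furyl member has a 3-furyl group on C6, and the nitro member has a nitro group on that same atom. Left-hand side of each reaction: a four-membered ring holding one sulfur and three carbons. Its ring bonds are S5-C7, C7-C6, C6-C8 and S5-C8, with C7-C6 drawn double; C8 is a stereocentre and carries a methyl group. Right-hand side of each: an open chain, ring gone, with S5 at one end, bonded to C7, then C6, then C8, and the methyl group on C8. Bond changes are the same in both members. S5-C8 breaks, leaving S5 and C8 with no bond between them on the right. S5-C7 rises to a double bond. C6-C8 rises to a double bond. C7-C6 drops to a single bond. The changed group sits directly on C6 on both sides, so on an atom whose bonds change. The 3-furyl group is bonded there through a ring carbon, the nitro group through its nitrogen.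

At neither level is a structure relaxed again: reactants and products stand as optimised at B3LYP-D3(BJ)/def2-SVP; either member's reaction energy is a difference between the reactant and the product, each at its lowest located minimum: right-hand side less left-hand side; which member has the lower, that is the more negative, reaction energy is said only for differences above 1.0 kcal/mol; neither the kind of energy nor the medium changes: each number is an electronic reaction energy in the gas phase.

For the reaction energy at B3LYP-D3(BJ)/def2-SVP the calculation returns -4.7 kcal/mol for the 3-furyl member and -3.4 kcal/mol for the nitro member: the 3-furyl member is lower in reaction energy by 1.3 kcal/mol.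

At ωB97M-V/def2-TZVP, 0.0 kcal/mol is computed as the reaction energy of the 3-furyl member, 1.9 kcal/mol as that of the nitro member; the difference comes to 1.9 kcal/mol, and the lower value belongs to the 3-furyl member.

Subtracting the 3-furyl member's reaction energy from the nitro member's gives the energy of a formal exchange: the nitro member's reaction forwards, the 3-furyl member's backwards.

The shifts from B3LYP-D3(BJ)/def2-SVP to ωB97M-V/def2-TZVP are +4.7 kcal/mol (the 3-furyl member) and +5.3 kcal/mol (the nitro member); that takes the difference from +1.3 kcal/mol to +1.9 kcal/mol: a change of 0.6 kcal/mol.

Within the class (54 counted pairs from 45 reactions), 1.0 kcal/mol is the median size of a difference's change, 6.2 kcal/mol that of a reaction energy's shift; in eight pairs out of ten the change is 1.8 kcal/mol or less; a lower member can be named at B3LYP-D3(BJ)/def2-SVP in 40 pairs: at ωB97M-V/def2-TZVP the same member is lower in 35, the other in none, and the call is too close in 5; this pair was itself counted.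

If the pair is a new one of this class, take the difference at ωB97M-V/def2-TZVP to be its value at B3LYP-D3(BJ)/def2-SVP: within 1.8 kcal/mol of that value eight times out of ten; the lower member stays the lower in 35 of 40 pairs that can be ranked; the 1.0 kcal/mol of a difference compares with 6.2 kcal/mol for a reaction energy on its own: at least double; the counts compare one setting with the other and give no verdict on either level.

This pair: a change of 0.6 kcal/mol in the difference, within the 1.8 kcal/mol that covers eight pairs in ten; at B3LYP-D3(BJ)/def2-SVP as at ωB97M-V/def2-TZVP, the lower reaction energy belongs to the 3-furyl member.

How often such an estimate holds was counted on some computed cases of the class; for further cases it may hold less often.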